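What is the barrier of the step below, and what becomes of that number when the kind of energy, the level and the medium change?

In the alcohol `[CH3:4][OH:8]`, C4 bears three hydrogens and the hydroxyl oxygen O8. In the imine `C/[N:1]=[CH:5]/CC(C)C`, C5 bears an isobutyl chain and one hydrogen, and N1 bears a methyl group. The reaction as drawn is `[CH3:4][OH:8].CC(C)C/[CH:5]=[N:1]/C>>[CH2:4]=[O:8].CC(C)C[CH2:5][NH:1]C`. As drawn, from left to right, this step is an uncatalysed transfer of two hydrogens from an alcohol to an imine. The bonds H4-C5 and H8-N1 form, while H4-C4 and O8-H8 break; C4-O8 rises to a double bond and C5-N1 drops to a single bond.

The forecaster reasoned that the neutral partners would have to pass through a strongly polarized arrangement. It reasoned that both bonds to hydrogen would break with no metal or acid to stabilize the developing charges. The forecaster thought the isobutyl chain and the methyl group too weak to help. C4 should get no help from a substituent in carrying a partial positive charge. The forecaster reasoned that dehydrogenating the alcohol would cost energy and that saturating the imine would release slightly more, so that the step should end downhill.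

For the numbers that follow, the level is ωB97M-V/def2-TZVP//B3LYP-D3(BJ)/def2-SVP in the gas phase and the energies are given in electronic energy, unless something else is named; a barrier is counted from the separated molecules. The calculation finds a barrier in electronic energy above the separated molecules at ωB97M-V/def2-TZVP//B3LYP-D3(BJ)/def2-SVP in the gas phase that comes to 30.3 kcal/mol. The blind forecast of 38.0 kcal/mol for the barrier in electronic energy above the separated molecules at ωB97M-V/def2-TZVP//B3LYP-D3(BJ)/def2-SVP in the gas phase was 7.7 kcal/mol too high.

The first term added to the bare electronic energy is zero-point energy. Zero-point energy is the vibrational energy that a molecule keeps even at absolute zero. With this term the saddle point has a barrier in electronic energy with zero-point energy above the separated molecules at ωB97M-V/def2-TZVP//B3LYP-D3(BJ)/def2-SVP in the gas phase that comes to 29.2 kcal/mol. Enthalpy brings a barrier in enthalpy above the separated molecules at ωB97M-V/def2-TZVP//B3LYP-D3(BJ)/def2-SVP in the gas phase that comes to 28.1 kcal/mol. The step to free energy gives a barrier in free energy (harmonic, 1 atm) above the separated molecules at ωB97M-V/def2-TZVP//B3LYP-D3(BJ)/def2-SVP in the gas phase that comes to 41.0 kcal/mol. Treating the low modes differently gives a barrier in free energy (low modes after Grimme, 1 atm) above the separated molecules at ωB97M-V/def2-TZVP//B3LYP-D3(BJ)/def2-SVP in the gas phase that comes to 41.3 kcal/mol. The standard state comes next, and the harmonic treatment there gives a barrier in free energy (harmonic, 1 M) above the separated molecules at ωB97M-V/def2-TZVP//B3LYP-D3(BJ)/def2-SVP in the gas phase that comes to 39.1 kcal/mol. With the low modes treated after Grimme, the step has a barrier in free energy (low modes after Grimme, 1 M) above the separated molecules at ωB97M-V/def2-TZVP//B3LYP-D3(BJ)/def2-SVP in the gas phase that comes to 39.4 kcal/mol.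

Now keep the geometries and change the level. On the geometries optimised at B3LYP-D3(BJ)/def2-SVP, the saddle point's and those of the minima on both sides, the barrier in electronic energy above the separated molecules in the gas phase comes to 19.4 kcal/mol at B3LYP-D3(BJ)/def2-SVP, 25.2 kcal/mol at B3LYP-D3(BJ)/def2-TZVP, 27.6 kcal/mol at M06-2X/6-31G(d), 18.2 kcal/mol at PBE0-D3(BJ)/def2-SVP and 30.3 kcal/mol at ωB97M-V/def2-TZVP. Each of these can also be read as a shift from the level of the geometry. First, set against B3LYP-D3(BJ)/def2-SVP, B3LYP-D3(BJ)/def2-TZVP//B3LYP-D3(BJ)/def2-SVP raises the barrier, counted from the separated molecules, by 5.8 kcal/mol, both in electronic energy in the gas phase. Next, set against B3LYP-D3(BJ)/def2-SVP, M06-2X/6-31G(d)//B3LYP-D3(BJ)/def2-SVP raises the barrier, counted from the separated molecules, by 8.2 kcal/mol, both in electronic energy in the gas phase. Then, set against B3LYP-D3(BJ)/def2-SVP, PBE0-D3(BJ)/def2-SVP//B3LYP-D3(BJ)/def2-SVP lowers the barrier, counted from the separated molecules, by 1.2 kcal/mol, both in electronic energy in the gas phase.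

Four continuum models come last. To begin with, going from the gas phase to a conductor-like polarizable continuum model of acetonitrile at B3LYP-D3(BJ)/def2-SVP, in electronic energy, raises the barrier, counted from the separated molecules, by 1.1 kcal/mol. For the second model, going from the gas phase to the SMD (solvation model based on density) continuum model of acetonitrile at B3LYP-D3(BJ)/def2-SVP, in electronic energy, moves the barrier, counted from the separated molecules, by 0.6 kcal/mol, which counts as about the same. For the third, going from the gas phase to a conductor-like polarizable continuum model of toluene at B3LYP-D3(BJ)/def2-SVP, in electronic energy, moves the barrier, counted from the separated molecules, by 0.7 kcal/mol, which counts as about the same. Finally, going from the gas phase to the SMD (solvation model based on density) continuum model of toluene at B3LYP-D3(BJ)/def2-SVP, in electronic energy, moves the barrier, counted from the separated molecules, by 0.0 kcal/mol, which counts as about the same.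

The step leads on to its products. The path closes with a reaction energy in electronic energy between the minima at the two ends of the path at ωB97M-V/def2-TZVP//B3LYP-D3(BJ)/def2-SVP in the gas phase that comes to 8.8 kcal/mol. The calculation also has a reaction energy in electronic energy between the minima at the two ends of the path at B3LYP-D3(BJ)/def2-SVP in the gas phase that comes to 8.9 kcal/mol. The products, once apart, show a reaction energy in electronic energy between the separate, relaxed molecules of the two sides at ωB97M-V/def2-TZVP//B3LYP-D3(BJ)/def2-SVP in the gas phase that comes to 1.6 kcal/mol. The blind forecast of -4.0 kcal/mol for the reaction energy in electronic energy between the separate, relaxed molecules of the two sides at ωB97M-V/def2-TZVP//B3LYP-D3(BJ)/def2-SVP in the gas phase was 5.6 kcal/mol too low.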